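Which bonds change in this step, and what does the calculation give for its barrier? The step is drawn as `C[C@H:8]1[CH:1]=[C:7](c2ccccc2F)[CH2:9][S:4]1(=O)=O>>C/[CH:8]=[CH:1]\[C:7](c1ccccc1F)=[CH2:9].O=[S:4]=O`, where S4 carries two doubly bonded oxygens, C8 carries a methyl group and one hydrogen, and C7 carries a phenyl ring with a fluorine at its ortho position. As drawn, from left to right, this step is a cheletropic loss of sulfur dioxide from a 3-sulfolene to a diene. The reactant `C[C@H:8]1[CH:1]=[C:7](c2ccccc2F)[CH2:9][S:4]1(=O)=O` is a five-membered ring of S4, C8, C1, C7 and C9. In that ring C1 bears one hydrogen and is doubly bonded to C7, and C9 is a methylene group between C7 and S4. C8 is the one stereocentre of the reactant. Two bonds break, C8-S4 and C9-S4, and S4 leaves with both its oxygens as `O=S=O`. The two bonds that break differ as drawn: one ends at the carbon with the methyl group, the other at the methylene carbon. C8-C1 rises to a double bond. C7-C9 rises to a double bond. C1-C7 drops to a single bond. The other product, `C/[CH:8]=[CH:1]\[C:7](c1ccccc1F)=[CH2:9]`, is an open chain, with C9 as a methylene end and C8 as the end that bears the methyl group. At the new double bond between C8 and C1, the methyl group and C7 are drawn on the same side, and C8 is a stereocentre no longer. The barriers told here are electronic energies, all at B3LYP-D3(BJ)/def2-SVP; a solvent model enters by single points alone, on the geometries optimised in the gas phase; every barrier is taken from the reactant at its lowest located minimum. For this step the calculation gives a barrier of 24.1 kcal/mol in the gas phase and of 24.8 kcal/mol in a conductor-like polarizable continuum model of toluene: a change of +0.7 kcal/mol. Among the steps counted for the class, 494 in all, the shift of the barrier has +0.7 kcal/mol as its median and +0.1 kcal/mol to +1.2 kcal/mol as the span of eight in ten; this step is one of the counted; it lies within that span. As for a further step of this class, add 0.7 kcal/mol to its barrier in the gas phase to estimate the one in the conductor-like model of toluene, plus or minus 0.6 kcal/mol, the farthest that the span runs from its median; no error of a continuum model is in that margin, only the spread of the shift; more than half of the median shift is margin here (0.6 kcal/mol of 0.7 kcal/mol): the direction carries to a further step, the size much less so. Put to this step, the rule gives 24.1 kcal/mol plus 0.7 kcal/mol, or 24.8 kcal/mol: to the tenth the barrier computed in the conductor-like model of toluene; had nothing been added, 0.7 kcal/mol would lie between the two. With the geometries unchanged, a better level, ωB97M-V/def2-TZVP, gives this step a gas-phase barrier of 38.8 kcal/mol.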